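`CCCc1ccc(-[c:8]2[n:9][s:7][c:6](=O)[o:1]2)cc1`

C8-O1 and S7-C6 are the two bonds that have to break in `CCCc1ccc(-[c:8]2[n:9][s:7][c:6](=O)[o:1]2)cc1>>CCCc1ccc([C:8]#[N+:9][S-:7])cc1.O=[C:6]=[O:1]`, and no bond forms between atoms that are unbonded in the reactant. As drawn, from left to right, this step is a loss of carbon dioxide from a 1,3,4-oxathiazol-2-one to a nitrile sulfide. The reactant `CCCc1ccc(-[c:8]2[n:9][s:7][c:6](=O)[o:1]2)cc1` is built around a five-membered ring whose atoms, in sequence, are O1, C8, N9, S7 and C6. C8 lies between O1 and N9 and carries a benzene ring, which bears a propyl chain at the para position. C6 lies between S7 and O1 and carries an exocyclic carbonyl oxygen, an atom without a label in the drawing. N9 and S7 are bonded to each other and carry no substituent. The five-membered ring is drawn aromatic, and no atom of the reactant carries a formal charge. The two bonds that break are separated on one side of the ring by O1 and C6 and on the other by C8, N9 and S7. Cutting both divides the ring into a two-atom fragment, C6 and O1, and a three-atom fragment, C8, N9 and S7. The benzene ring and the propyl chain are drawn alike on both sides of the reaction, and the bond from the benzene ring to C8 remains. The two-atom fragment and the carbonyl oxygen make up `O=[C:6]=[O:1]`: C6-O1 rises to a double bond, and C6 now bears two double bonds to oxygen. The three-atom fragment becomes `CCCc1ccc([C:8]#[N+:9][S-:7])cc1`: C8-N9 rises to a triple bond, N9 carries a formal positive charge, and S7, now a terminal atom, carries a formal negative charge. Counted from the reactant at its lowest located minimum; in this class one molecule passes through the saddle point; all at B3LYP-D3(BJ)/def2-SVP, geometries and harmonic frequencies too, as an ideal gas at 298.15 K and 1 atm. Added here are the changes in zero-point energy and thermal enthalpy and the entropy term, which is minus the temperature times the change in entropy. In electronic energy 33.5 kcal/mol, in free energy 29.8 kcal/mol: this reaction's correction comes to -3.7 kcal/mol. By itself the entropy term is -2.2 kcal/mol: on one molecule's way to the saddle point, translation and nearly all rotation stay as they were. 197 reactions of the class are counted: their median correction is -3.4 kcal/mol, and four of five run from -4.0 kcal/mol to -2.9 kcal/mol; here it lies inside that range. What to try on a further reaction of the class: take off 3.4 kcal/mol, allow a margin of 0.6 kcal/mol; at least four cases in five stayed inside that. For this reaction the median correction gives 30.1 kcal/mol, the computed barrier 29.8 kcal/mol: a gap of 0.3 kcal/mol, inside the margin.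

How often such an estimate holds was counted on some computed cases of the class; for further cases it may hold less often.

With the geometries unchanged, a better level, ωB97M-V/def2-TZVP, gives this step an electronic barrier of 41.0 kcal/mol.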